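`O=[S:4]1(=O)[CH2:2][C:9](c2cccc(Cl)c2)=[C:7](C(F)(F)F)[CH2:1]1>>O=[S:4]=O.FC(F)(F)[C:7]([C:9](c1cccc(Cl)c1)=[CH2:2])=[CH2:1]`

`O=[S:4]1(=O)[CH2:2][C:9](Br)=[C:7](C(F)(F)F)[CH2:1]1>>O=[S:4]=O.FC(F)(F)[C:7]([C:9](Br)=[CH2:2])=[CH2:1]`

The pair shown is made of two reactions of a single class: each time, from left to right as drawn, a cheletropic loss of sulfur dioxide from a 3-sulfolene to a diene.

One change separates the two structures: the group on C9, a 3-chlorophenyl ring in the 3-chlorophenyl member and a bromine atom in the bromo member. Left-hand side, each member: a single molecule, a five-membered ring whose sulfur carries two oxygens. Round that ring the atoms run S4, C2, C9, C7, C1. C2 and C1 are methylene carbons, C9 and C7 share the ring's double bond, and C7 bears a trifluoromethyl group. Right-hand side, each member: two separate molecules, sulfur dioxide and an open-chain diene. The bond changes are the same in both members. Two bonds break, C2-S4 and C1-S4, and S4 with its two oxygens makes up the sulfur dioxide. C2-C9 rises to a double bond, C7-C1 rises to a double bond, and C9-C7 drops to a single bond. The changed group sits directly on C9 on both sides, an atom whose bonds change. On the left-hand side C9 is a ring carbon of the double bond, bonded to C2 and C7. On the right-hand side it is an inner carbon of the diene, bearing the methylene end C2 and joined to C7. C9 has no bond to S4 on the left-hand side; its neighbour C2 does.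

The four numbers rest on the structures optimised at B3LYP-D3(BJ)/def2-SVP; a difference of 1.0 kcal/mol or less is too close to call; above that, the lower reaction energy is the more negative or less positive one; the reaction energies compared are electronic ones, for the gas phase; one definition serves both members: right-hand side less left-hand side, taken between the separate, relaxed molecules of the two sides.

At B3LYP-D3(BJ)/def2-SVP the 3-chlorophenyl member shows a reaction energy of 7.7 kcal/mol, the bromo member one of 4.4 kcal/mol; the difference comes to 3.3 kcal/mol, and the lower value belongs to the bromo member.

The 3-chlorophenyl member has a reaction energy of 12.4 kcal/mol at B3LYP-D3(BJ)/def2-TZVP, the bromo member one of 10.0 kcal/mol; the bromo member's reaction energy is the lower of the two, by 2.4 kcal/mol.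

On paper, the bromo member's reaction forwards and the 3-chlorophenyl member's backwards add up to an exchange, whose energy is the bromo member's reaction energy less the 3-chlorophenyl member's.

The 3-chlorophenyl member's reaction energy shifts by +4.7 kcal/mol between B3LYP-D3(BJ)/def2-SVP and B3LYP-D3(BJ)/def2-TZVP; the bromo member's shifts by +5.6 kcal/mol; the difference was -3.3 kcal/mol and becomes -2.4 kcal/mol: a change of 0.9 kcal/mol.

In this class, where 438 pairs of 294 reactions are counted, one reaction energy shifts by 4.2 kcal/mol and a pair's difference by 0.6 kcal/mol (median sizes); in eight pairs out of ten the difference changes by 1.3 kcal/mol at most; a lower member is named at B3LYP-D3(BJ)/def2-SVP in 330 pairs; at B3LYP-D3(BJ)/def2-TZVP that member stays lower in 299, gives way in none, and the call is too close in 31; the pairs counted for the class include this pair.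

For one more pair from the class, carry the difference at B3LYP-D3(BJ)/def2-SVP over unchanged; eight times out of ten the difference at B3LYP-D3(BJ)/def2-TZVP lies within 1.3 kcal/mol of that; in 299 of the 330 ranked pairs the lower member stays the same; for a single reaction energy the median shift is 4.2 kcal/mol: at least twice a difference's 0.6 kcal/mol; the counts compare one setting with the other and give no verdict on either level.

In this pair the difference changes by 0.9 kcal/mol, within the rule's 1.3 kcal/mol; at B3LYP-D3(BJ)/def2-SVP as at B3LYP-D3(BJ)/def2-TZVP, the lower reaction energy belongs to the bromo member.

How often such an estimate holds was counted on some computed cases of the class; for further cases it may hold less often.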